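`CCC[C@:7]1(C)[CH2:5][O:1][C:4]1=O`

The bonds to keep your eye on are C7-C5 and O1-C4, and here they stand in the reaction as drawn: `CCC[C@:7]1(C)[CH2:5][O:1][C:4]1=O>>CCC[C:7](C)=[C:4]=O.[CH2:5]=[O:1]`. What has to happen to them? Both of them break, and no other bond in the molecule is cut.

Trace the ring on the left-hand side with your finger. C7 is bonded to C5, C5 to O1, O1 to C4, and C4 to C7, which closes a four-membered ring. C4 carries the carbonyl oxygen, and O1 is the ring oxygen on that same carbon, so what you are looking at is a beta-lactone. C5 is a methylene carbon. C7 is the quaternary centre: it holds the propyl group, the methyl group, C5 and C4, and it is the stereocentre of the molecule as drawn.

Now, what do you get when the two bonds are gone? The ring comes apart into two fragments, one holding C7 and C4, the other holding C5 and O1. Look at the right-hand side. C7-C4 rises to a double bond, and C4 keeps its carbonyl oxygen, which gives the ketene `CCC[C:7](C)=[C:4]=O`, with the propyl and methyl groups still on C7. The stereocentre at C7 is gone. C5-O1 rises to a double bond as well, which gives formaldehyde, `C=O`. Is anything added from outside? Nothing is: one molecule enters, two molecules leave, and every atom of the ring is still there.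

So how much energy does it take to pull this ring apart?

Energies are electronic, at B3LYP-D3(BJ)/def2-SVP; the barrier is counted from the minimum at the reactant end of the path; each number in a solvent rests on single points at the gas-phase geometries and is set against the gas phase; 0.5 kcal/mol or less counts as about the same. The calculation finds a barrier of 59.0 kcal/mol in the gas phase for this step. At one end of that path stands the lactone, at the other the ketene and formaldehyde. Acetonitrile raises the barrier by 0.8 kcal/mol in the conductor-like model and raises it by 1.3 kcal/mol in SMD. C7 keeps its propyl and methyl groups at both ends of the step. Toluene raises the barrier by 0.5 kcal/mol in the conductor-like model and raises it by 0.7 kcal/mol in SMD: the first counts as about the same as in the gas phase. Acetonitrile and toluene leave the barrier about where the other does, 0.3 kcal/mol apart, both in the conductor-like model. The charges are IAO charges. The labelled atoms are C7, C5, O1 and C4, the four atoms of the drawn ring: C7-C5 and O1-C4 break at them, and C7-C4 and C5-O1 each rise to a double bond. At the transition state the labelled atoms bear 0.22 e more charge, signs aside, than at the reactant end of the path. In every 100 steps computed alike whose labelled atoms bear over 0.10 e more charge, signs aside, at the transition state, acetonitrile in the conductor-like model lowers the barrier in 71, raises it in 9 and leaves it about the same in 20: this step belongs to the 9 with the higher barrier; in SMD acetonitrile raises this step's barrier.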